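The question is which bonds have to be made and which have to lose bond order, and between which labelled atoms, in the step `CC(C)(C)[N:4]=[N+:6]=[N-:8].COC[CH:7]=[CH2:9]>>COC[C@H:7]1[N:8]=[N:6][N:4](C(C)(C)C)[CH2:9]1`. The step drawn here, read from left to right, is a 1,3-dipolar cycloaddition of an azide to an alkene. The bonds to be made are N4-C9 and N8-C7. N4-N6 drops to a single bond, and C9-C7 drops to a single bond. N6-N8 is drawn as a double bond on each side of the arrow, and the drawing gives it no change of its own.

The azide `CC(C)(C)[N:4]=[N+:6]=[N-:8]` is tert-butyl azide, a chain of three nitrogens in which N4-N6 and N6-N8 are both drawn double. N4 carries the tert-butyl group through that group's quaternary carbon, N6 carries a formal positive charge, and N8 is the end of the chain and carries a formal negative charge. The alkene `COC[CH:7]=[CH2:9]` is allyl methyl ether. C9 is the methylene end of its double bond and bears two hydrogens, while C7 bears one hydrogen and a methoxymethyl group. As drawn, the substituted nitrogen N4 joins the methylene end C9, and the chain end N8 joins the substituted carbon C7. The tert-butyl group and the methoxymethyl group keep all their own bonds.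

The product `COC[C@H:7]1[N:8]=[N:6][N:4](C(C)(C)C)[CH2:9]1` holds a new five-membered ring of three nitrogens and two carbons, and it has no formal charges. N4 in that ring bears the tert-butyl group, and C7 bears the methoxymethyl group and is a stereocentre, drawn with one configuration.

Gas phase, electronic energies, barriers from the separated molecules; the geometries come from B3LYP-D3(BJ)/def2-SVP. Between B3LYP/def2-SVP and B3LYP-D3(BJ)/def2-SVP this step's barrier moves by -7.4 kcal/mol: from 21.7 kcal/mol to 14.3 kcal/mol. In its class, 443 steps computed alike, the same change comes to -7.8 kcal/mol in the median and to between -9.4 kcal/mol and -6.3 kcal/mol in eight of ten: this step lies inside that span. Add the class's median to a barrier at B3LYP/def2-SVP: in eight of ten or more of these steps the sum lay within 1.6 kcal/mol of the barrier at B3LYP-D3(BJ)/def2-SVP; on a next step of the class allow for as much. This step's own sum, 13.9 kcal/mol, misses its barrier at B3LYP-D3(BJ)/def2-SVP by 0.4 kcal/mol: within the allowance.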